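`CC(C)(C)[N:7]=[N+:1]=[N-:9].C[C:8]#[C:4]Br>>CC(C)(C)[n:7]1[n:1][n:9][c:4](Br)[c:8]1C`

`CC(C)[N:7]=[N+:1]=[N-:9].C[C:8]#[C:4]Br>>CC(C)[n:7]1[n:1][n:9][c:4](Br)[c:8]1C`

Read from left to right, both reactions drawn here are of one class: each is a 1,3-dipolar cycloaddition of an azide to an alkyne.

The tert-butyl member and the isopropyl member share one alkyne, `C[C:8]#[C:4]Br`, a chain of three carbons in which C8 and C4 are joined by the triple bond, C8 carries a methyl group and C4 carries a bromine atom. They also share the azide unit, three nitrogens in a row, N7, N1 and N9, linked by two drawn double bonds, with a formal positive charge on N1 and a formal negative charge on N9. No bond breaks in either reaction. Two bonds form in both: N7-C8 and N9-C4. These new bonds join the ends of the azide unit to the two alkyne carbons, and N7, N1, N9, C4 and C8 close a ring of five atoms. The one group that is changed is the alkyl group on N7, an atom that gains a bond. In the tert-butyl member, the carbon bound to N7 carries three methyl groups; in the isopropyl member, it carries two methyl groups and a hydrogen. The products, `C[c:8]1[c:4](Br)[n:9][n:1][n:7]1C(C)(C)C` and `C[c:8]1[c:4](Br)[n:9][n:1][n:7]1C(C)C`, are two triazoles: N7 keeps its alkyl group, C8 its methyl group and C4 its bromine atom, while N1 and N9 carry no substituent.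

The barriers are given in electronic energy, all of them at B3LYP-D3(BJ)/def2-SVP; one set of geometries, from the gas phase, serves both media; two barriers that lie 1.0 kcal/mol or less apart count as too close to call; the zero of both barriers is the separated molecules. The tert-butyl member comes to a barrier of 17.6 kcal/mol in the gas phase, the isopropyl member to one of 16.0 kcal/mol: the two lie 1.6 kcal/mol apart, and the isopropyl member has the lower barrier. The barriers in a conductor-like polarizable continuum model of toluene are 18.2 kcal/mol for the tert-butyl member and 16.5 kcal/mol for the isopropyl member; the gap is 1.7 kcal/mol, and the lower barrier is the isopropyl member's. With the change of medium the tert-butyl member's barrier moves by +0.6 kcal/mol and the isopropyl member's by +0.5 kcal/mol; taken as the isopropyl member's barrier less the tert-butyl member's, the gap is -1.6 kcal/mol in the gas phase and -1.7 kcal/mol in the conductor-like model of toluene, a move of 0.1 kcal/mol. With 510 pairs of 385 reactions of this class counted, a single barrier moves by a median of 1.1 kcal/mol, the gap of a pair by a median of 0.2 kcal/mol, signs left aside; eight of ten gaps stay within 0.5 kcal/mol; the order that is called in the gas phase, in 267 pairs, stands in the conductor-like model of toluene in 241, is turned round in none and is too close to call in 26; this pair is one of those counted. Should a further pair of this class come up, carry the gap over from the gas phase to the conductor-like model of toluene unchanged and allow 0.5 kcal/mol, which covers eight cases of ten; a barrier by itself moves by 1.1 kcal/mol in the median, at least twice as far as a gap (0.2 kcal/mol); the 0.5 kcal/mol comes from the spread of the gaps' moves and says nothing of the error of the continuum model. With 0.1 kcal/mol, the move of this pair's gap lies within the allowance of 0.5 kcal/mol; the order of the two holds, with the isopropyl member the lower in the gas phase as in the conductor-like model of toluene.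

How often such an estimate holds was counted on some computed cases of the class; for further cases it may hold less often.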